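I start with the bonds in `Fc1ccccc1[C:6]1=[CH:9][CH:8]=[CH:2][CH2:4][S:3]1>>Fc1ccccc1[C:6](/[CH:9]=[CH:8]\[CH:2]=[CH2:4])=[S:3]`: S3-C4 breaks, and no new link joins atoms that were apart. The rest is a shift of double bonds. S3-C6 rises to a double bond. C4-C2 rises to a double bond. C8-C9 rises to a double bond. C2-C8 drops to a single bond. C9-C6 drops to a single bond. I check the ring as drawn: S3, C4, C2, C8, C9 and C6, six atoms. C4 is the saturated ring carbon. C6 carries the fluorophenyl group, and that group stays attached to it throughout.

The step drawn here, read from left to right, is a six-electron ring opening of a 2H-thiopyran, in which the bond from sulfur to the saturated ring carbon breaks, to an open-chain thiocarbonyl compound with a cis middle double bond.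

Now I have three open questions. How high is the saddle point above the ring? Where does the open chain lie against the ring? And what does each level of theory give for these two numbers?

The saddle point and the minima on both sides were optimised at B3LYP-D3(BJ)/def2-SVP. I take the energies from there. The level is B3LYP-D3(BJ)/def2-SVP in the gas phase, the energies are given in electronic energy and a barrier is counted from the reactant at its lowest located minimum, unless something else is named. For the climb to the saddle point, the calculation gives a 26.6 kcal/mol barrier at B3LYP-D3(BJ)/def2-SVP in the gas phase, in electronic energy, above the reactant at its lowest located minimum. The open chain comes with a reaction energy of 15.6 kcal/mol at B3LYP-D3(BJ)/def2-SVP in the gas phase, in electronic energy, between the reactant and the product, each at its lowest located minimum.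

I keep those geometries and change the level, with a single point on each structure. This single point brings a 26.7 kcal/mol barrier at B3LYP-D3(BJ)/def2-TZVP//B3LYP-D3(BJ)/def2-SVP in the gas phase, in electronic energy, above the reactant at its lowest located minimum. For the open chain, it brings a reaction energy of 15.7 kcal/mol at B3LYP-D3(BJ)/def2-TZVP//B3LYP-D3(BJ)/def2-SVP in the gas phase, in electronic energy, between the reactant and the product, each at its lowest located minimum. I set that barrier beside the one I started from. From B3LYP-D3(BJ)/def2-SVP to B3LYP-D3(BJ)/def2-TZVP//B3LYP-D3(BJ)/def2-SVP the barrier, counted from the reactant at its lowest located minimum, moves by 0.1 kcal/mol: the two values count as about the same; both barriers are in electronic energy in the gas phase.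

One level remains, again as single points on those geometries. Here the saddle point stands at a 31.9 kcal/mol barrier at PBE0-D3(BJ)/def2-TZVP//B3LYP-D3(BJ)/def2-SVP in the gas phase, in electronic energy, above the reactant at its lowest located minimum. The open chain comes with a reaction energy of 21.8 kcal/mol at PBE0-D3(BJ)/def2-TZVP//B3LYP-D3(BJ)/def2-SVP in the gas phase, in electronic energy, between the reactant and the product, each at its lowest located minimum. Now I make the same comparison for this barrier. From B3LYP-D3(BJ)/def2-SVP to PBE0-D3(BJ)/def2-TZVP//B3LYP-D3(BJ)/def2-SVP the barrier, counted from the reactant at its lowest located minimum, rises by 5.3 kcal/mol; both barriers are in electronic energy in the gas phase.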